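In `Cl[C:5]([CH:4]=[CH2:7])=[CH2:2].CC[C:3](C)=[S:9]>>CC[C@:3]1(C)[CH2:7][CH:4]=[C:5](Cl)[CH2:2][S:9]1` the bonds to be made are C7-C3 and C2-S9. The two methylene ends of the diene `[CH2:7]=[CH:4][C:5](=[CH2:2])Cl`, C7 and C2, each take a new partner: C7 bonds to the carbon C3 of `CC[C:3](C)=[S:9]`, and C2 bonds to its sulfur S9. C3-S9 drops to a single bond. C7-C4 drops to a single bond, C5-C2 drops to a single bond, and C4-C5 rises to a double bond. C5 keeps its chlorine, and C3 keeps its ethyl and methyl groups. The ring of the product `CC[C@:3]1(C)[CH2:7][CH:4]=[C:5](Cl)[CH2:2][S:9]1` holds six atoms: C3, C7, C4, C5, C2 and S9. The step drawn here, read from left to right, is a hetero-Diels-Alder reaction of a diene with a thiocarbonyl compound. The transition state of this path is exo, and its reacting atoms form a ring of six atoms.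

How high is the barrier at this saddle point? From which starting point is it counted, and how far does that choice move the number? What do other levels of theory make of the same structures?

The setting, unless another is named: electronic energy, ωB97M-V/def2-TZVP//B3LYP-D3(BJ)/def2-SVP, the gas phase, with a barrier measured from the separated molecules. The saddle point then carries a 14.6 kcal/mol barrier in electronic energy above the separated molecules at ωB97M-V/def2-TZVP//B3LYP-D3(BJ)/def2-SVP in the gas phase.

The two molecules can also meet in a complex, a minimum of its own at the reactant end of the path. With that minimum as the zero, the same saddle point carries a 17.5 kcal/mol barrier in electronic energy above the complex of the two partners at ωB97M-V/def2-TZVP//B3LYP-D3(BJ)/def2-SVP in the gas phase. How far apart do the two zeros lie at the level of the geometries? Counted from the complex of the two partners the barrier in electronic energy at B3LYP-D3(BJ)/def2-SVP in the gas phase is 5.1 kcal/mol higher than counted from the separated molecules. The depth of the complex is no sharp number here: in a double-zeta basis close partners borrow each other's basis functions, and that lowers both the complex and the transition state by a few kcal/mol against the separated molecules.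

The next question concerns the level of theory, with the structures held fixed. Across the levels, one set of structures, the saddle point and the minima on both sides as optimised at B3LYP-D3(BJ)/def2-SVP, gives a barrier in electronic energy above the separated molecules in the gas phase of 8.2 kcal/mol at B3LYP-D3(BJ)/def2-SVP, 12.0 kcal/mol at M06-2X/6-311+G(d,p), 10.8 kcal/mol at M06-2X/6-31G(d), 13.6 kcal/mol at M06-2X/def2-TZVP and 14.6 kcal/mol at ωB97M-V/def2-TZVP. Each of these levels can also be set against the one that produced the geometries. Going from B3LYP-D3(BJ)/def2-SVP to M06-2X/6-31G(d)//B3LYP-D3(BJ)/def2-SVP, in electronic energy in the gas phase, raises the barrier, counted from the separated molecules, by 2.6 kcal/mol. With diffuse functions in the basis, going from B3LYP-D3(BJ)/def2-SVP to M06-2X/6-311+G(d,p)//B3LYP-D3(BJ)/def2-SVP, in electronic energy in the gas phase, raises the barrier, counted from the separated molecules, by 3.8 kcal/mol. For the triple-zeta basis of the same functional, going from B3LYP-D3(BJ)/def2-SVP to M06-2X/def2-TZVP//B3LYP-D3(BJ)/def2-SVP, in electronic energy in the gas phase, raises the barrier, counted from the separated molecules, by 5.4 kcal/mol.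

Where does the path lead, once the ring has closed? The step has a reaction energy of -30.0 kcal/mol in electronic energy between the minima at the two ends of the path at B3LYP-D3(BJ)/def2-SVP in the gas phase. It also has a reaction energy of -34.2 kcal/mol in electronic energy between the minima at the two ends of the path at ωB97M-V/def2-TZVP//B3LYP-D3(BJ)/def2-SVP in the gas phase.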